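`C[C@@:6]1(c2ccccn2)[CH:1]=[CH:4][CH2:5][S:3]1(=O)=O>>C/[C:6](c1ccccn1)=[CH:1]\[CH:4]=[CH2:5].O=[S:3]=O`

`CC(C)C[C@@:6]1(C)[CH:1]=[CH:4][CH2:5][S:3]1(=O)=O>>CC(C)C/[C:6](C)=[CH:1]/[CH:4]=[CH2:5].O=[S:3]=O`

Each of the two reactions drawn here, read from left to right, is a cheletropic loss of sulfur dioxide from a 3-sulfolene to a diene.

Both reactions start from the same kind of ring: five-membered, with one sulfur carrying two oxygens and one carbon-carbon double bond. Going round it, sulfur S3 is joined to C5, a plain methylene, and to C6; C5 is joined to C4, and C6 to C1, with the double bond between C1 and C4. C6 has no hydrogen and carries a methyl group in both molecules.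

The bond changes are also shared. C6-S3 breaks and C5-S3 breaks, so S3 leaves with its two oxygens as sulfur dioxide. C6-C1 rises to a double bond, C4-C5 rises to a double bond, and C1-C4 drops to a single bond. The remaining four ring atoms become the diene chain, with C5 as its methylene end and C6 as its other end.

The one group that changes is the second substituent on C6, an atom that gives up its bond to S3. The 2-pyridyl member has a pyridine ring there, attached through the ring carbon next to nitrogen. The isobutyl member has an isobutyl chain there, attached through its methylene carbon. Each diene carries its member's group on C6, beside the methyl group.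

Two barriers that lie 1.0 kcal/mol or less apart count as too close to call; all barriers here are electronic energies in the gas phase; no structure is optimised anew for either level: the geometries are those of B3LYP-D3(BJ)/def2-SVP; either member's barrier starts from the reactant at its lowest located minimum.

At B3LYP-D3(BJ)/def2-SVP one finds a barrier of 17.8 kcal/mol for the 2-pyridyl member and of 22.5 kcal/mol for the isobutyl member, a gap of 4.7 kcal/mol with the 2-pyridyl member as the lower.

At B3LYP-D3(BJ)/def2-TZVP the calculation gives 21.7 kcal/mol for the 2-pyridyl member and 25.5 kcal/mol for the isobutyl member: the 2-pyridyl member has the lower one, by 3.8 kcal/mol.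

From B3LYP-D3(BJ)/def2-SVP to B3LYP-D3(BJ)/def2-TZVP the 2-pyridyl member's barrier moves by +3.9 kcal/mol and the isobutyl member's by +3.0 kcal/mol; with its sign, as the isobutyl member's barrier less the 2-pyridyl member's, the gap reads +4.7 kcal/mol and then +3.8 kcal/mol: a move of 0.9 kcal/mol.

Among 397 counted pairs that 293 reactions of the class form, the same change of level moves a barrier by 5.1 kcal/mol in the median and a pair's gap by 0.5 kcal/mol, sizes without sign; eight of ten gaps move by 1.2 kcal/mol or less; among the 225 pairs with a called gap at B3LYP-D3(BJ)/def2-SVP the order is the same at B3LYP-D3(BJ)/def2-TZVP for 183, the other way round for none and too close to call for 42; the count holds this pair too.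

With a further pair of the class in view, the gap at B3LYP-D3(BJ)/def2-TZVP is estimated as the gap at B3LYP-D3(BJ)/def2-SVP, plus or minus 1.2 kcal/mol in eight cases of ten; a barrier by itself moves by 5.1 kcal/mol in the median, at least twice as far as a gap (0.5 kcal/mol); what is counted is how the change of level carries through a pair, not the error of either level.

This pair's own move of the gap, 0.9 kcal/mol, lies within the 1.2 kcal/mol of eight in ten; the 2-pyridyl member has the lower barrier at B3LYP-D3(BJ)/def2-SVP and at B3LYP-D3(BJ)/def2-TZVP alike: the order holds.

How often such an estimate holds was counted on some computed cases of the class; for further cases it may hold less often.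

On the same geometries the more reliable ωB97M-V/def2-TZVP gives barriers of 32.3 kcal/mol for the 2-pyridyl member and 36.0 kcal/mol for the isobutyl member.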